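The step is drawn as `COC(OC)[CH2:3][OH:1].C/[CH:7]=[N:2]/C>>COC(OC)[CH:3]=[O:1].C[CH2:7][NH:2]C`. On the left, C3 carries the hydroxyl group O1-H1 and the hydrogen H3, and its neighbouring carbon bears two methoxy groups. In the imine, C7 carries a methyl group and a hydrogen, and N2 carries a methyl group. Reading across the arrow, H1 passes from O1 to N2 and H3 passes from C3 to C7: O1-H1 and H3-C3 break, H1-N2 and H3-C7 form, C3-O1 rises to a double bond and C7-N2 drops to a single bond. As drawn, from left to right, this step is an uncatalysed transfer of two hydrogens from an alcohol to an imine.

How high is the saddle point through which these changes pass? And what becomes of that one number when the structures stay fixed and the kind of energy or the level of theory changes?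

Throughout, unless something else is named, an energy here is an electronic energy at ωB97M-V/def2-TZVP on geometries from B3LYP-D3(BJ)/def2-SVP in the gas phase, and a barrier is counted from the separated molecules. The saddle point of this step carries a barrier of 29.5 kcal/mol in electronic energy above the separated molecules at ωB97M-V/def2-TZVP//B3LYP-D3(BJ)/def2-SVP in the gas phase.

The kinds of energy form a ladder that starts from this bare electronic energy. Its first rung gives a barrier of 28.0 kcal/mol in electronic energy with zero-point energy above the separated molecules at ωB97M-V/def2-TZVP//B3LYP-D3(BJ)/def2-SVP in the gas phase. The next rung gives a barrier of 27.4 kcal/mol in enthalpy above the separated molecules at ωB97M-V/def2-TZVP//B3LYP-D3(BJ)/def2-SVP in the gas phase. Then comes a barrier of 40.5 kcal/mol in free energy (harmonic, 1 atm) above the separated molecules at ωB97M-V/def2-TZVP//B3LYP-D3(BJ)/def2-SVP in the gas phase. The treatment of low modes after Grimme gives each vibration an entropy between that of a harmonic oscillator and that of a free rotor, closer to the rotor the softer the vibration, while zero-point energy and enthalpy stay harmonic. With this treatment the saddle point carries a barrier of 41.2 kcal/mol in free energy (low modes after Grimme, 1 atm) above the separated molecules at ωB97M-V/def2-TZVP//B3LYP-D3(BJ)/def2-SVP in the gas phase. A change of standard state gives a barrier of 38.6 kcal/mol in free energy (harmonic, 1 M) above the separated molecules at ωB97M-V/def2-TZVP//B3LYP-D3(BJ)/def2-SVP in the gas phase. Both changes at once give a barrier of 39.3 kcal/mol in free energy (low modes after Grimme, 1 M) above the separated molecules at ωB97M-V/def2-TZVP//B3LYP-D3(BJ)/def2-SVP in the gas phase.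

What does the same saddle point show when only the level of theory is exchanged? Set side by side, the barrier in electronic energy above the separated molecules in the gas phase, always with the saddle point and the minima on both sides as optimised at B3LYP-D3(BJ)/def2-SVP, comes to 18.9 kcal/mol at B3LYP-D3(BJ)/def2-SVP, 28.2 kcal/mol at B3LYP/6-31G(d), 26.8 kcal/mol at ωB97X-D/6-311+G(d,p), 27.3 kcal/mol at ωB97X-D/def2-TZVP and 29.5 kcal/mol at ωB97M-V/def2-TZVP. Against the geometry's own level, going from B3LYP-D3(BJ)/def2-SVP to B3LYP/6-31G(d)//B3LYP-D3(BJ)/def2-SVP, in electronic energy in the gas phase, raises the barrier, counted from the separated molecules, by 9.3 kcal/mol. In the same comparison, going from B3LYP-D3(BJ)/def2-SVP to ωB97X-D/6-311+G(d,p)//B3LYP-D3(BJ)/def2-SVP, in electronic energy in the gas phase, raises the barrier, counted from the separated molecules, by 7.9 kcal/mol, and going from B3LYP-D3(BJ)/def2-SVP to ωB97X-D/def2-TZVP//B3LYP-D3(BJ)/def2-SVP, in electronic energy in the gas phase, raises the barrier, counted from the separated molecules, by 8.4 kcal/mol.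

Beyond the saddle point the path reaches the aldehyde and the amine drawn on the right. The step has a reaction energy of 6.4 kcal/mol in electronic energy between the minima at the two ends of the path at ωB97M-V/def2-TZVP//B3LYP-D3(BJ)/def2-SVP in the gas phase. It also has a reaction energy of 7.9 kcal/mol in electronic energy between the minima at the two ends of the path at B3LYP-D3(BJ)/def2-SVP in the gas phase.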